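Start with the ring of six reacting atoms at the saddle point, the ring in which the bonds change, and read its atoms off the reaction as drawn: `C/[CH:8]=[CH:5]/[CH:6]=[CH:7]/C.C[C:1]#[C:4]C=O>>C[C@H:8]1[CH:5]=[CH:6][C@@H:7](C)[C:4](C=O)=[C:1]1C`. You see four of them, C8, C5, C6 and C7, in `C/[CH:8]=[CH:5]/[CH:6]=[CH:7]/C`, and the other two, C1 and C4, in `C[C:1]#[C:4]C=O`. C4 carries the aldehyde group and C1 a methyl group. Which bonds must change? C8-C1 forms and C7-C4 forms, and these two new bonds close a six-membered ring in the product. C5-C6 rises to a double bond, while C8-C5 and C6-C7 drop to single bonds. C1-C4 is a triple bond on the left and a double bond on the right.

The step drawn here, read from left to right, is a Diels-Alder reaction with an alkyne as the dienophile. Turning an acyl group about its bond to the alkyne carbon can give more than one saddle point, and only one of them is given here, so its barrier is not shown to be the lowest; a check of eight reactions of amide, aldehyde, trifluoromethyl ketone and diester alkynes (b3lyp-d3bj with def2-svp, up to five starts each) found two to four, the two lowest about the same in height on six, close on two.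

How was this structure found? The saddle point and the minima on both sides were optimised at B3LYP-D3(BJ)/def2-SVP, and every other level in this case is a single point on those geometries. What becomes of the barrier of this one saddle point when you change the level? And how high is it at each? For a start, the level is B3LYP-D3(BJ)/def2-SVP in the gas phase, the energies are given in electronic energy and a barrier is counted from the separated molecules, unless something else is named.

Take the shifts before the barriers themselves. What does the first of the other two levels do? With B3LYP-D3(BJ)/def2-SVP as the reference, M06-2X/6-31G(d)//B3LYP-D3(BJ)/def2-SVP gives a barrier, counted from the separated molecules, that is 3.8 kcal/mol higher, in electronic energy in the gas phase. And the second? With B3LYP-D3(BJ)/def2-SVP as the reference, ωB97X-D/def2-TZVP//B3LYP-D3(BJ)/def2-SVP gives a barrier, counted from the separated molecules, that is 7.8 kcal/mol higher, in electronic energy in the gas phase.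

Now, how high is the saddle point itself? For this one step, the barrier in electronic energy above the separated molecules in the gas phase, always with the saddle point and the minima on both sides as optimised at B3LYP-D3(BJ)/def2-SVP, comes to 15.2 kcal/mol at B3LYP-D3(BJ)/def2-SVP, 19.0 kcal/mol at M06-2X/6-31G(d) and 23.0 kcal/mol at ωB97X-D/def2-TZVP.

Leave the saddle point now and look at the two ends of the step, the two molecules on the left and the single product on the right. How far apart do they lie in energy at each level? You find a -61.4 kcal/mol reaction energy at B3LYP-D3(BJ)/def2-SVP in the gas phase, in electronic energy, between the separate, relaxed molecules of the two sides. Beside it stands a -64.4 kcal/mol reaction energy at M06-2X/6-31G(d)//B3LYP-D3(BJ)/def2-SVP in the gas phase, in electronic energy, between the separate, relaxed molecules of the two sides. The step also carries a -60.1 kcal/mol reaction energy at ωB97X-D/def2-TZVP//B3LYP-D3(BJ)/def2-SVP in the gas phase, in electronic energy, between the separate, relaxed molecules of the two sides.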